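Which bonds change in `C[CH:2]=[N+:1]=[N-:3].CC/[CH:5]=[CH:4]/C=O>>CC[C@H:5]1[N:3]=[N:1][C@@H:2](C)[C@@H:4]1C=O`, how high is the barrier of this step in two kinds of calculation, and what is there to allow for on a next step of its class?

Two bonds have to be made, C2-C4 and N3-C5, and no bond breaks outright: C2-N1 drops to a single bond, and C4-C5 drops to a single bond. As drawn, from left to right, this step is a 1,3-dipolar cycloaddition of a diazo compound to an alkene.

The diazo compound is diazoethane, `C[CH:2]=[N+:1]=[N-:3]`. Its chain runs from C2 through N1 to N3. C2 carries a methyl group and one hydrogen and is doubly bonded to N1. N1 bears the formal positive charge, and N3, at the end of the chain, bears the formal negative charge. The alkene partner, `CC/[CH:5]=[CH:4]/C=O`, is an aldehyde with a trans double bond between C4 and C5. C4 carries one hydrogen and the formyl group; C5 carries one hydrogen and an ethyl group.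

The pairing of the atoms is this: C2, the carbon end of the diazo compound, joins C4, the alkene carbon with the formyl group, and N3, the nitrogen end, joins C5, the alkene carbon with the ethyl group. At the saddle point the reacting atoms form a ring of five atoms, and the carbonyl of the formyl group is s-trans to the reacting C4-C5 double bond.

The product, `CC[C@H:5]1[N:3]=[N:1][C@@H:2](C)[C@@H:4]1C=O`, holds a new five-membered ring with its two nitrogen atoms side by side. N3 now bears C5, C2 now bears C4, and neither nitrogen carries a formal charge. N1-N3 is drawn as a double bond on both sides of the arrow. C2, C4 and C5 are stereocentres in the product.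

Both barriers are electronic energies in the gas phase, counted from the separated molecules, on geometries from B3LYP-D3(BJ)/def2-SVP. Between B3LYP-D3(BJ)/def2-SVP and ωB97M-V/def2-TZVP this step's barrier moves by +3.1 kcal/mol: from 8.1 kcal/mol to 11.2 kcal/mol. The 633 steps of its class computed alike show +4.0 kcal/mol in the median for that change, eight of ten between +3.2 kcal/mol and +5.8 kcal/mol: this step lies under the lower end of that span. What to allow for on a next step of this class computed alike: 1.8 kcal/mol around the barrier at B3LYP-D3(BJ)/def2-SVP with the class's median added, as in eight of ten or more of these steps. Held against this step: the sum, 12.1 kcal/mol, lies 0.9 kcal/mol from the barrier at ωB97M-V/def2-TZVP, 11.2 kcal/mol: inside the allowance.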